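Which bonds have to be made and broken, and between which labelled atoms, in `CS[C:2](=[S:7])[O:9][c:5]1ccc(Cl)cc1>>CS[C:2]([S:7][c:5]1ccc(Cl)cc1)=[O:9]`?

As drawn, from left to right, this step is a 1,3 shift of an aryl group from oxygen to sulfur in O-aryl thiono compounds.

C5-S7 is the new bond on the product side, and C5-O9 is the bond that is gone. Two further bonds at C2 differ in the drawing, and they come up below.

What is the molecule on the left? It is a thiono compound built round C2, which carries S7 by a double bond, O9 by a single bond, and a methylthio group through that group's sulfur. O9 links C2 to C5, a carbon of a chlorinated benzene ring.

What is the molecule on the right? Here C2 is a carbonyl carbon: it carries O9 by a double bond, S7 by a single bond, and the methylthio group. S7 now links C2 to C5.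

What happens between C2 and its two reacting partners? C2-S7 drops to a single bond, and O9-C2 rises to a double bond.

What sits at the reacting atoms? On the left, O9 has C2 and C5 as its two partners, and S7 has C2 alone. On the right, S7 has C2 and C5, and O9 has C2 alone. The benzene ring has six members and one chlorine substituent. That chlorine stands on the ring carbon opposite C5.

Both levels are run on one set of geometries, from B3LYP-D3(BJ)/def2-SVP; the comparison is of electronic energies in the gas phase; each reaction energy is taken between the reactant and the product, each at its lowest located minimum.

For this step the calculation gives a reaction energy of -13.7 kcal/mol at B3LYP-D3(BJ)/def2-SVP and of -15.1 kcal/mol at ωB97M-V/def2-TZVP; the shift is -1.4 kcal/mol.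

Over 253 counted steps of this class, the median shift is -1.4 kcal/mol and eight of ten fall between -1.9 kcal/mol and -1.0 kcal/mol; not among those counted, this step lies inside that span.

On a further step of the class, the estimate of the reaction energy at ωB97M-V/def2-TZVP is the value at B3LYP-D3(BJ)/def2-SVP less 1.4 kcal/mol; 0.5 kcal/mol is the margin, as far as that span reaches from the median; the margin tells how well the one level can stand in for the other in this class, not how accurate either is.

On this step -13.7 kcal/mol less 1.4 kcal/mol gives -15.1 kcal/mol, which is the value computed at ωB97M-V/def2-TZVP to the tenth; the rule aside, 1.4 kcal/mol separates the value at B3LYP-D3(BJ)/def2-SVP from the value at ωB97M-V/def2-TZVP.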